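Read off the drawing, a hydrazide group sits directly on an azirine ring: `N[NH:7][C:4](=[O:3])[CH:8]1N=[CH:1]1>>N[NH:7]/[CH:1]=N/[CH:8]=[C:4]=[O:3]`. This step is classed by the bonds that change in it: a carbon-nitrogen bond forms, a carbon-carbon bond breaks, a carbon-nitrogen bond breaks and a carbon-carbon single bond becomes a double bond; the other members are steps that start from one molecule, taken from two public data sets and computed anew, that share this pattern. Membership goes by the changing bonds and by which of them share an atom, not by what else the molecule bears; the largest member has 10 non-hydrogen atoms. The azirine is a three-membered ring of C1, C8 and one nitrogen, with a double bond from that nitrogen to C1. C1 bears one hydrogen and no other group. C8 is the saturated ring carbon, and it bears one hydrogen and the carbonyl carbon C4. On C4 stand the carbonyl oxygen O3 and the amide nitrogen N7. N7 bears one hydrogen and the amino group that completes the hydrazide. Two bonds break in this step. C1-C8 breaks, and the azirine opens between its two carbons. N7-C4 breaks, and the hydrazine unit leaves the carbonyl carbon. One bond forms: C1-N7, a new bond that places that unit on the ring's former imine carbon. In the same step C4-C8 rises to a double bond. At the saddle point, four of the five labelled atoms form a ring and the other lies outside it. The product `N[NH:7]/[CH:1]=N/[CH:8]=[C:4]=[O:3]` is an open chain with a ketene at one end, made up of C8, C4 and O3. C1 now bears N7 and one hydrogen, and the former ring nitrogen joins it to C8. The geometries come from B3LYP-D3(BJ)/def2-SVP; the barriers, electronic energies in the gas phase, count from the minimum at the reactant end of the path. At B3LYP-D3(BJ)/def2-SVP this step's barrier is 50.6 kcal/mol, at ωB97M-V/def2-TZVP 51.6 kcal/mol: a move by +1.0 kcal/mol. That move has a median of +3.8 kcal/mol in its class (419 steps computed alike) and runs from +0.7 kcal/mol to +7.7 kcal/mol in eight of ten: this step lies inside that span. A median move of +3.8 kcal/mol is less than the scatter around it: the allowance counts for more than the median; the barrier at ωB97M-V/def2-TZVP of a next step computed alike is estimated by its barrier at B3LYP-D3(BJ)/def2-SVP with the class's median added, give or take 3.9 kcal/mol: of the steps counted, eight of ten or more bear that out. Taken as it is, this step's barrier at B3LYP-D3(BJ)/def2-SVP misses the one at ωB97M-V/def2-TZVP by 1.0 kcal/mol; the sum with the median, 54.4 kcal/mol, is 2.8 kcal/mol off, within the allowance; on this step the median added makes the miss larger, not smaller. This step belongs to the 419 steps counted.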